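A bond forms and a bond breaks in this step: `[Pd+:4](<-[P:6](C)(c1ccccc1)C)(<-[OH:3][B-:1](O)(O)[c:2]1sccc1)[c:5]1[nH]nc(C(C)C)c1-c1ccnc(Nc2ncc(N3CCN[C@@H](C3)C)cc2)n1>>[Pd:4]([c:2]1cccs1)([c:5]1[nH]nc(C(C)C)c1-c1ccnc(Nc2ncc(N3CCN[C@H](C)C3)cc2)n1)(<-[OH:3][B:1](O)O)<-[P:6](C)(c1ccccc1)C`. The bond Pd4-C2 is completed, and C2-B1 is lost. The step is a transmetalation from a bound boronate. At the start Pd4 carries a positive charge and holds C5, P6 and O3. C5 belongs to a five-membered ring with two adjacent nitrogens, one of them carrying hydrogen. That ring also bears an isopropyl group and a pyrimidine, and the pyrimidine leads through an amino link to a pyridine with a methylpiperazine on it. The phosphine is dimethylphenylphosphine, bound through P6. B1 carries a negative charge and holds O3, two further hydroxyl groups and C2, a thiophene carbon beside the sulfur. The thienyl ring is the group that travels. In the end drawing both charges are gone, Pd4 holds C2, C5, O3 and P6, and B1 holds its three oxygens. The neural network potential OrbMol v2 yielded both energies and geometries.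

The drawing leaves several questions open. Is C2 in contact with Pd4 before the step begins? Which atoms face each other across palladium at the transition state? How far along is each bond at that point? What happens to the boron centre and its link to O3?

C2 already touches Pd4 at the start, though the drawing shows no bond between the two. The angle Pd4-C2-B1 goes from 84° in the form it leaves to 80° in the transition state. At the transition state C2 stands opposite P6, and O3 opposite C5. The angle C5-Pd4-O3 moves from 174° through 170° in the transition state to 176°. The two reacting bonds answer the third question. Pd4-C2 measures 2.11 Å at the saddle point, against 2.28 Å in the form it leaves and 2.03 Å in the form it reaches. C2-B1 is 1.67 Å in the form it leaves and 2.01 Å at the saddle. Pd4-C5 stays at 1.96 Å throughout. The boron centre answers the last. At the saddle point B1-O3 reads 1.48 Å; it is 1.55 Å in the form it leaves and 1.40 Å in the form it reaches. The total of the angles between the oxygens at B1 goes from 330° in the form it leaves to 344° in the transition state and to 360° in the form it reaches. The potential approximates ωB97M-V with def2-TZVPD. The energies complete the walk. Gas-phase electronic energy is meant, counted from the starting form. The step has a barrier of 5.9 kcal/mol. The barrier belongs to one initial conformer. The final form faces a barrier of 16.6 kcal/mol for the way back. Counted from the start, the final form is 10.7 kcal/mol lower. The remaining steps of the cycle were not computed.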